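In `c1coc([C@@H:8]([CH2:6][CH:5]=[CH2:3])[CH:9]=[CH2:2])c1` the carbon C8 carries three things besides its hydrogen: a furan ring, attached through the ring carbon next to oxygen, a vinyl group made of C9 and C2, and an allyl group that runs from C6 through C5 to the methylene end C3. Two terminal alkenes are thus joined through C8 and C6.

Which bonds have to change to reach `c1coc(/[CH:8]=[CH:9]/[CH2:2][CH2:3][CH:5]=[CH2:6])c1`? C3-C2 forms between the two alkene ends, and C6-C8 breaks. C3-C5 drops to a single bond and C5-C6 rises to a double bond. C9-C2 drops to a single bond and C8-C9 rises to a double bond. In the product the new double bond stands directly on the furan ring, and the other alkene is again terminal.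

What shape do the reacting atoms take at the saddle point? They form a ring of six atoms, C2, C3, C5, C6, C8 and C9, and the optimised structure has it as a boat. The saddle point and the minima on both sides were located at B3LYP-D3(BJ)/def2-SVP.

How high is the barrier, and how does the number depend on the level at which the energy is evaluated? A convention comes before any energy: what follows is electronic energy at B3LYP-D3(BJ)/def2-SVP in the gas phase wherever nothing else is named, with each barrier counted from the reactant at its lowest located minimum.

What does the change to each of the other levels do to the barrier? Taking the other hybrid with the same basis set, in electronic energy in the gas phase, the change from B3LYP-D3(BJ)/def2-SVP to PBE0-D3(BJ)/def2-SVP//B3LYP-D3(BJ)/def2-SVP raises the barrier, counted from the reactant at its lowest located minimum, by 3.7 kcal/mol.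

For the remaining level, in electronic energy in the gas phase, the change from B3LYP-D3(BJ)/def2-SVP to M06-2X/def2-TZVP//B3LYP-D3(BJ)/def2-SVP raises the barrier, counted from the reactant at its lowest located minimum, by 6.9 kcal/mol.

Now the barriers themselves. The geometry's own level yields a barrier of 33.5 kcal/mol in electronic energy above the reactant at its lowest located minimum at B3LYP-D3(BJ)/def2-SVP in the gas phase.

The single points on these structures return a barrier of 37.2 kcal/mol in electronic energy above the reactant at its lowest located minimum at PBE0-D3(BJ)/def2-SVP//B3LYP-D3(BJ)/def2-SVP in the gas phase.

For the same boat saddle point the calculation also finds a barrier of 40.4 kcal/mol in electronic energy above the reactant at its lowest located minimum at M06-2X/def2-TZVP//B3LYP-D3(BJ)/def2-SVP in the gas phase.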